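A: Here is the step. `[Pd+:3]<-1([CH2:1][CH2:4]c2cc(cnc2N2CCNCC2)C(F)(F)F)<-[P:5](c2ccccc2)(CC[P:6]1(c1ccccc1)c1ccccc1)c1ccccc1>>[PdH+:3]<-1<-2(<-[CH2:1]=[CH:4]2c2cc(cnc2N2CCNCC2)C(F)(F)F)<-[P:5](c2ccccc2)(c2ccccc2)CC[P:6]1(c1ccccc1)c1ccccc1`

B: Walk it from the far end.

A: A piperazine ring hangs from a pyridine ring, which also bears a trifluoromethyl group. That pyridine ring is bonded to C4, C4 carries H4 and is bonded to C1, and C1 is bonded to Pd3.

B: The step is the loss of a beta hydrogen from a cationic palladium alkyl to the metal.

A: At the start Pd3 carries bis(diphenylphosphino)ethane. At the start H4 and C4 are held by Pd3 in an agostic contact, which the drawing does not show.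

B: Both energies and geometries were obtained with a neural network potential, OrbMol v2.

A: The whole carries one positive charge in all, with no counterion. As drawn, Pd3-H4 forms, and C4-H4 breaks; C4 joins Pd3 as part of the bound alkene. On Pd3, C1 lies opposite P5 at the start and the former H4 opposite P6 at the end, and no rearranged form was examined.

B: A forecaster saw the structures, the kind of step and a remark on the starting form, and no number. It reasoned that the side-on hold had already stretched C4-H4 and brought H4 near an electron-hungry Pd3, leaving only a short shift and a small barrier. It judged that the phosphorus arms of the chelate would calm the metal somewhat yet support the hydride, though H4 ending opposite P6, facing a second good donor, would cost energy. It thought the electron-poor pyridine ring would make the departure of hydride from C4 a little harder, even as the new alkene gained some sharing with the ring. It took the hold on a hindered aryl alkene to be weak and the agostic stabilisation to be a heavy loss, and it placed the final form slightly uphill. It pictured a late saddle, with Pd3-H4 nearly formed and C4-H4 largely broken.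

A: OrbMol v2 was fitted to ωB97M-V/def2-TZVPD, and a small network taught at that level on similar steps corrected its electronic energies.

B: What did the climb cost?

A: Gas-phase electronic energy is meant, measured from the starting form, where nothing else is named. The climb comes to a barrier of 6.2 kcal/mol in electronic energy. The barrier comes from one initial conformer. The guess for the barrier in electronic energy, 5.0 kcal/mol, proved 1.2 kcal/mol too low. The same climb carries 5.9 kcal/mol as the free energy of activation at 298 K and one atmosphere (low modes after Grimme). Thermal terms were taken from the potential without the correction. Zero-point energy is not part of the electronic energies, while a hydrogen moves in this step.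

B: And the end of the step?

A: Counted from the start, the final form is 1.0 kcal/mol lower in electronic energy. The forecast of 3.0 kcal/mol for end minus start in electronic energy proved 4.0 kcal/mol too high. The free energy of the step at 298 K comes to -1.2 kcal/mol.

B: What do the bonds do?

A: C4-H4 moves from 1.16 Å in the starting form to 1.65 Å at the top of the barrier. On C4-H4 at the saddle point the forecaster gave 1.55 Å, which is 0.10 Å too short. Pd3-H4 moves from 1.61 Å at the top of the barrier to 1.56 Å in the final form. The guess for Pd3-H4 in the transition structure, 1.60 Å, ended up 0.01 Å too short. Pd3-C4 is 2.36 Å in the starting form and 2.24 Å at the top of the barrier. Pd3-C1 moves from 2.03 Å through 2.14 Å at the top of the barrier to 2.32 Å. C1-C4 measures 1.41 Å at the top of the barrier, against 1.51 Å in the starting form and 1.36 Å in the final form.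

B: And the chelate?

A: Pd3-P6 is 2.23 Å in the starting form, 2.31 Å at the top of the barrier and 2.37 Å in the final form. Pd3-P5 passes from 2.35 Å in the starting form to 2.30 Å at the top of the barrier and to 2.25 Å in the final form. The angle C1-Pd3-P6 moves from 94° in the starting form to 97° at the top of the barrier and to 96° in the final form. Only this step of the cycle was calculated.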